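Look at the reactant with me, `C=C(N)[C:3](N)([C-:5]=[NH2+:6])[CH3:8]`. What sits on C3? Four things: an amino group, the methyl carbon C8, the carbon C5, and a vinyl unit that itself bears an amino group. And C5? As drawn it bears a formal negative charge and a double bond to N6, which carries the formal positive charge and two hydrogens. Apart from N6, C5 has only C3 as a neighbour.

Now set the product beside it, `C=C(N)/[C:3](N)=[C:5](\[NH2:6])[CH3:8]`. Where has the methyl group gone? It stands on C5. So C8-C3 breaks and C8-C5 forms: the methyl carbon moves from one carbon to the atom next door. The drawn structures show two further changes. C5-C3 rises to a double bond, and C5-N6 drops to a single bond, which leaves N6 as a plain amino group and removes both formal charges. The whole step is `C=C(N)[C:3](N)([C-:5]=[NH2+:6])[CH3:8]>>C=C(N)/[C:3](N)=[C:5](\[NH2:6])[CH3:8]`.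

What does the saddle point look like? C3, C5 and C8 form a three-membered ring of reacting atoms there, and the C5-N6 bond lies outside that ring.

The saddle point and the minima on both sides of it were optimised at B3LYP-D3(BJ)/def2-SVP, and every other level is a single point on those structures. Two questions are open. How high is the barrier for this methyl shift? And how does the number differ when other levels are applied to these same structures?

A word on conventions before any energy: unless something else is named, an energy here is an electronic energy at B3LYP-D3(BJ)/def2-SVP in the gas phase, and a barrier is counted from the minimum at the reactant end of the path.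

For the height, the barrier in electronic energy above the minimum at the reactant end of the path in the gas phase, always with the saddle point and the minima on both sides as optimised at B3LYP-D3(BJ)/def2-SVP, comes to 38.3 kcal/mol at B3LYP-D3(BJ)/def2-SVP, 37.7 kcal/mol at B3LYP/def2-SVP, 38.0 kcal/mol at M06-2X/def2-TZVP and 39.9 kcal/mol at ωB97M-V/def2-TZVP.

What about the energy of the step from end to end? At the geometry's own level the methyl shift has a reaction energy of -34.7 kcal/mol in electronic energy between the minima at the two ends of the path at B3LYP-D3(BJ)/def2-SVP in the gas phase. Leaving out the dispersion term, you get a reaction energy of -35.9 kcal/mol in electronic energy between the minima at the two ends of the path at B3LYP/def2-SVP//B3LYP-D3(BJ)/def2-SVP in the gas phase. Next comes a reaction energy of -32.7 kcal/mol in electronic energy between the minima at the two ends of the path at M06-2X/def2-TZVP//B3LYP-D3(BJ)/def2-SVP in the gas phase. The remaining level yields a reaction energy of -29.9 kcal/mol in electronic energy between the minima at the two ends of the path at ωB97M-V/def2-TZVP//B3LYP-D3(BJ)/def2-SVP in the gas phase.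

Now the shifts of the barrier against the geometry's own level, in the same order. As for the dispersion term, at B3LYP-D3(BJ)/def2-SVP, in electronic energy, the D3(BJ) dispersion term moves the barrier, counted from the minimum at the reactant end of the path, by 0.6 kcal/mol, which counts as about the same. Then, going from B3LYP-D3(BJ)/def2-SVP to M06-2X/def2-TZVP//B3LYP-D3(BJ)/def2-SVP, in electronic energy in the gas phase, moves the barrier, counted from the minimum at the reactant end of the path, by 0.3 kcal/mol, which counts as about the same. Finally, going from B3LYP-D3(BJ)/def2-SVP to ωB97M-V/def2-TZVP//B3LYP-D3(BJ)/def2-SVP, in electronic energy in the gas phase, raises the barrier, counted from the minimum at the reactant end of the path, by 1.6 kcal/mol.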